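Take only what is drawn: `Clc1ccc(-[c:1]2ccc[c:3]([O:7][CH2:4][CH:8]=[CH2:10])[cH:2]2)cc1>>Clc1ccc([C:1]2=CC=C[C:3](=[O:7])[C@H:2]2[CH2:10][CH:8]=[CH2:4])cc1`. On the left, the ring carbon C3 carries the oxygen O7, and O7 carries an allyl chain through its methylene carbon C4. C8 is the middle carbon of that chain and C10 its methylene end. C2 is the ring carbon next to C3 with a hydrogen on it, and it stands between C3 and C1. C1 bears the chlorophenyl group. On the right, C2 holds that same hydrogen and the allyl chain, now attached through C10, and O7 is a carbonyl oxygen on C3.

What has to change? C2-C10 forms and O7-C4 breaks. C3-O7 and C4-C8 each rise to a double bond. C8-C10, C2-C3 and C1-C2 each drop to a single bond. The step drawn here, read from left to right, is a Claisen-type [3,3]-sigmatropic rearrangement of an allyl vinyl or allyl aryl ether, sulfide or amine.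

The saddle point and the minima on both sides were optimised at B3LYP-D3(BJ)/def2-SVP, and every other level here is a single point on those geometries. At that saddle point six of the seven labelled atoms form a ring in a boat shape, and a bond that changes lies outside it. A drawing carries no energy, and one level carries one number. How high is the barrier at each level? How far does each single point stand from the level of the geometry?

Any count needs a convention: unless something else is named, an energy here is an electronic energy at B3LYP-D3(BJ)/def2-SVP in the gas phase, and a barrier is counted from the reactant at its lowest located minimum. Where the geometry was found, the reactant faces a barrier of 37.0 kcal/mol in electronic energy above the reactant at its lowest located minimum at B3LYP-D3(BJ)/def2-SVP in the gas phase. What does a single point on the same structures say? One such level brings a barrier of 34.9 kcal/mol in electronic energy above the reactant at its lowest located minimum at B3LYP-D3(BJ)/def2-TZVP//B3LYP-D3(BJ)/def2-SVP in the gas phase. A sceptic asks for a further witness, and the calculation has a barrier of 46.6 kcal/mol in electronic energy above the reactant at its lowest located minimum at M06-2X/6-31G(d)//B3LYP-D3(BJ)/def2-SVP in the gas phase. Beside it stands a barrier of 46.0 kcal/mol in electronic energy above the reactant at its lowest located minimum at M06-2X/def2-TZVP//B3LYP-D3(BJ)/def2-SVP in the gas phase. Two levels remain to be heard. The calculation arrives at a barrier of 42.1 kcal/mol in electronic energy above the reactant at its lowest located minimum at ωB97X-D/6-311+G(d,p)//B3LYP-D3(BJ)/def2-SVP in the gas phase. The last of them brings a barrier of 43.8 kcal/mol in electronic energy above the reactant at its lowest located minimum at ωB97X-D/def2-TZVP//B3LYP-D3(BJ)/def2-SVP in the gas phase.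

Now the other end of the step: how does the product stand against the reactant? The count begins with a reaction energy of 9.5 kcal/mol in electronic energy between the separate, relaxed molecules of the two sides at B3LYP-D3(BJ)/def2-SVP in the gas phase. Then comes a reaction energy of 8.8 kcal/mol in electronic energy between the separate, relaxed molecules of the two sides at B3LYP-D3(BJ)/def2-TZVP//B3LYP-D3(BJ)/def2-SVP in the gas phase. The next pair is a reaction energy of 11.8 kcal/mol in electronic energy between the separate, relaxed molecules of the two sides at M06-2X/6-31G(d)//B3LYP-D3(BJ)/def2-SVP in the gas phase and a reaction energy of 12.1 kcal/mol in electronic energy between the separate, relaxed molecules of the two sides at M06-2X/def2-TZVP//B3LYP-D3(BJ)/def2-SVP in the gas phase. Closing the sequence are a reaction energy of 6.3 kcal/mol in electronic energy between the separate, relaxed molecules of the two sides at ωB97X-D/6-311+G(d,p)//B3LYP-D3(BJ)/def2-SVP in the gas phase and a reaction energy of 8.1 kcal/mol in electronic energy between the separate, relaxed molecules of the two sides at ωB97X-D/def2-TZVP//B3LYP-D3(BJ)/def2-SVP in the gas phase.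

That leaves the gaps in the barrier, taken in the same sequence of levels. What separates the single points from the starting level? To begin with, going from B3LYP-D3(BJ)/def2-SVP to B3LYP-D3(BJ)/def2-TZVP//B3LYP-D3(BJ)/def2-SVP, in electronic energy in the gas phase, lowers the barrier, counted from the reactant at its lowest located minimum, by 2.2 kcal/mol. Then, going from B3LYP-D3(BJ)/def2-SVP to M06-2X/6-31G(d)//B3LYP-D3(BJ)/def2-SVP, in electronic energy in the gas phase, raises the barrier, counted from the reactant at its lowest located minimum, by 9.5 kcal/mol. In the same way, going from B3LYP-D3(BJ)/def2-SVP to M06-2X/def2-TZVP//B3LYP-D3(BJ)/def2-SVP, in electronic energy in the gas phase, raises the barrier, counted from the reactant at its lowest located minimum, by 9.0 kcal/mol. Likewise, going from B3LYP-D3(BJ)/def2-SVP to ωB97X-D/6-311+G(d,p)//B3LYP-D3(BJ)/def2-SVP, in electronic energy in the gas phase, raises the barrier, counted from the reactant at its lowest located minimum, by 5.1 kcal/mol. And finally, going from B3LYP-D3(BJ)/def2-SVP to ωB97X-D/def2-TZVP//B3LYP-D3(BJ)/def2-SVP, in electronic energy in the gas phase, raises the barrier, counted from the reactant at its lowest located minimum, by 6.8 kcal/mol.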